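Start with the groups on the reacting atoms in `C/[N+:5]([CH2-:2])=[CH:9]/C#N.CCO[C:8]#[CH:3]>>CCO[C:8]1=[CH:3][CH2:2][N:5](C)[C@@H:9]1C#N`. The left-hand molecule is neutral overall but carries two opposite charges: N5 has a positive charge, a methyl group and a double bond to C9, and its other neighbour, C2, is a methylene end with a negative charge. C9 bears one hydrogen and the cyano group. The partner is ethoxyacetylene, whose triple bond runs between C8, which bears the ethoxy group through its oxygen, and C3, which bears one hydrogen. Two bonds form: C2-C3 joins the methylene end to the hydrogen-bearing alkyne carbon, and C9-C8 joins the cyano-bearing carbon to the ethoxy-bearing carbon. No bond breaks outright. C8-C3 drops to a double bond, and the double bond from N5 to C9 becomes single, which leaves N5 neutral with three single bonds and C2 without its charge. The product is a five-membered ring of N5, C2, C3, C8 and C9, and C9 is now a stereocentre.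

We have computed 33 reactions of this reaction's class ourselves and counted them into a card (a summary in numbers, counted over reactions of one class); as drawn, each of them is a 1,3-dipolar cycloaddition of an azomethine ylide to an alkyne; without exception they pair an azomethine ylide with a terminal alkyne; of each the card counts the path that bonds the substituted carbon of the alkyne to the substituted carbon end of the dipole and takes the dipole in the form with the group on its substituted carbon end trans to its N-methyl group; their size: 8 to 11 non-hydrogen atoms in all. Energies are electronic energies at ωB97M-V/def2-TZVP//B3LYP-D3(BJ)/def2-SVP in the gas phase; a barrier counts from the separated molecules. 1.0 kcal/mol is the card's median barrier, and -1.0 kcal/mol to 3.8 kcal/mol holds eight of ten of its barriers; where a barrier bears a minus sign the saddle point lies below the separated molecules. The card checks itself: one member is left out and estimated by the median of the rest, and so each in turn; the mean miss is 1.9 kcal/mol, and for 58% of the members the estimate comes within two kcal/mol. Without this reaction in the count the card's median, its estimate, is 0.9 kcal/mol. Calculated, this reaction's barrier is 2.8 kcal/mol. Against the card's middle eight tenths this barrier lies inside the span. Estimate and calculation lie 1.9 kcal/mol apart, the estimate too low; on the mean the card errs by 1.9 kcal/mol, so this miss is about as large. The card tells the two forming bonds by their length: in each of its reactions the shorter one and the longer one; at the saddle point, the shorter forming bond (C2-C3 here): between 2.29 Å and 2.53 Å in eight of ten of the card's reactions, 2.44 Å by the card's estimate, 2.42 Å in the calculation; the longer forming bond (C9-C8 here): between 2.52 Å and 2.72 Å in eight of ten of the card's reactions, 2.61 Å by the card's estimate, 2.45 Å in the calculation.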